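The reactant `[CH2:4]=[CH:6]/[CH:2]=[CH:8]\[C:9](=[CH2:7])c1ccco1` is an open chain of six carbon atoms, C7, C9, C8, C2, C6 and C4, drawn with three double bonds. Both chain ends, C7 and C4, are plain methylene groups. The only substituent is a furyl ring on C9, next to the C7 end. In the product `[CH:2]1=[CH:6][CH2:4][CH2:7][C:9](c2ccco2)=[CH:8]1` the chain is closed to a six-membered ring, and the furyl group still stands on C9. One bond forms, C4-C7. As drawn, C4-C6 drops to a single bond, C2-C8 drops to a single bond and C9-C7 drops to a single bond, while C6-C2 rises to a double bond and C8-C9 rises to a double bond.

The forecaster reasoned that the chain already has the shape that lets its two ends meet, so that no prior isomerisation would be needed. It reasoned that a group on an inner carbon should not impede closure, and that two unsubstituted ends should leave the approach open. The forecaster thought that the furyl group would stay conjugated on both sides, and that it might stabilise the reactant slightly. The forecaster expected this to add somewhat to the barrier of the unsubstituted triene. It expected an energy release somewhat reduced against that parent, since a sigma bond would replace a pi bond.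

Any height needs its convention stated: energies are given in electronic energy at ωB97M-V/def2-TZVP//B3LYP-D3(BJ)/def2-SVP in the gas phase, unless something else is named, and a barrier is counted from the reactant at its lowest located minimum. For the closure at C4-C7 the calculation finds a barrier of 27.5 kcal/mol in electronic energy above the reactant at its lowest located minimum at ωB97M-V/def2-TZVP//B3LYP-D3(BJ)/def2-SVP in the gas phase. On the height of the saddle point, the blind forecast of 28.0 kcal/mol for the barrier in electronic energy above the reactant at its lowest located minimum at ωB97M-V/def2-TZVP//B3LYP-D3(BJ)/def2-SVP in the gas phase came out 0.5 kcal/mol too high, which counts as a hit. The two sides of the step are separated by a reaction energy in electronic energy between the separate, relaxed molecules of the two sides at ωB97M-V/def2-TZVP//B3LYP-D3(BJ)/def2-SVP in the gas phase that comes to -23.3 kcal/mol. The blind forecast of -14.0 kcal/mol for the reaction energy in electronic energy between the separate, relaxed molecules of the two sides at ωB97M-V/def2-TZVP//B3LYP-D3(BJ)/def2-SVP in the gas phase came out 9.3 kcal/mol too high.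

The same saddle point carries other heights once the level of theory is changed: keeping the structures of the saddle point and of the minima on both sides as B3LYP-D3(BJ)/def2-SVP gave them, the barrier in electronic energy above the reactant at its lowest located minimum in the gas phase is 23.8 kcal/mol at B3LYP-D3(BJ)/def2-SVP, 23.8 kcal/mol at B3LYP-D3(BJ)/6-31G(d), 26.3 kcal/mol at M06-2X/6-31G(d) and 27.5 kcal/mol at ωB97M-V/def2-TZVP. Against the level of the geometry itself, in electronic energy in the gas phase, the change from B3LYP-D3(BJ)/def2-SVP to B3LYP-D3(BJ)/6-31G(d)//B3LYP-D3(BJ)/def2-SVP moves the barrier, counted from the reactant at its lowest located minimum, by 0.1 kcal/mol, which counts as about the same. With the other functional, in electronic energy in the gas phase, the change from B3LYP-D3(BJ)/def2-SVP to M06-2X/6-31G(d)//B3LYP-D3(BJ)/def2-SVP raises the barrier, counted from the reactant at its lowest located minimum, by 2.5 kcal/mol.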